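`Br[C:2]#[N+:1][O-:8].FC(F)(F)/[N:4]=[CH:9]/c1ccccc1`

Five atoms, C2, N1, O8, C9 and N4, make up the ring in which the bonds change at the saddle point of this reaction: `Br[C:2]#[N+:1][O-:8].FC(F)(F)/[N:4]=[CH:9]/c1ccccc1>>FC(F)(F)[N:4]1[C:2](Br)=[N:1][O:8][C@H:9]1c1ccccc1`. The step drawn here, read from left to right, is a 1,3-dipolar cycloaddition of a nitrile oxide to an imine. Of those atoms, C2, N1 and O8 come from the nitrile oxide and N4 and C9 come from the imine.

The nitrile oxide is `[O-:8][N+:1]#[C:2]Br`. Its chain runs from the bromine through C2 and N1 to O8. C2 carries the bromine and is joined to N1 by a triple bond. N1 bears a formal positive charge and O8 a formal negative charge, and a single bond joins these two atoms.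

The imine is `FC(F)(F)/[N:4]=[CH:9]/c1ccccc1`. A double bond joins N4 and C9. N4 carries the trifluoromethyl group, and C9 carries a hydrogen and a phenyl ring. The bromine, the trifluoromethyl group and the phenyl ring all lie outside the reacting atoms, and each stays on the atom that bears it as drawn.

Two bonds form between the molecules. C2-N4 forms between the carbon end of the nitrile oxide and the nitrogen of the imine. O8-C9 forms between the oxygen end of the nitrile oxide and the carbon of the imine. C2-N1 drops from a triple to a double bond, and N4-C9 drops to a single bond. Every atom of both reactants appears in the product, and no by-product is drawn.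

The product, `FC(F)(F)[N:4]1[C:2](Br)=[N:1][O:8][C@H:9]1c1ccccc1`, has a new ring closed by C2-N4 and O8-C9 and carries no formal charges. In it, C2 bears the bromine and a double bond to N1, and C9 is a stereocentre, drawn as one configuration.

Both barriers count from the separated molecules, at B3LYP-D3(BJ)/def2-SVP, with geometries and harmonic frequencies of that level, as ideal gases at 298.15 K and 1 atm each; in this class two molecules meet at the saddle point. A Gibbs free energy of activation adds to the electronic barrier the changes in zero-point energy, thermal enthalpy and, times minus the temperature, entropy. The barrier goes from 5.6 kcal/mol in electronic energy to 18.6 kcal/mol in free energy: by +13.0 kcal/mol. By itself the entropy term is +13.4 kcal/mol: two molecules that moved freely are one unit at the saddle point, and that motion is now vibration. In the 57 reactions counted for this class the median correction is +13.4 kcal/mol, four in five from +11.7 kcal/mol to +14.5 kcal/mol; here it lies inside that range. What to try on a further reaction of the class: add 13.4 kcal/mol, allow a margin of 1.7 kcal/mol; at least four cases in five stayed inside that. 5.6 kcal/mol plus 13.4 kcal/mol makes 19.0 kcal/mol; computed: 18.6 kcal/mol; the gap, 0.4 kcal/mol, lies inside the margin.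

How often such an estimate holds was counted on some computed cases of the class; for further cases it may hold less often.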